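`CCC(=O)[C:1](=[CH2:3])[CH2:6][N+:4](C)(C)[O-:8]`

The single change between the two structures is the group on C1. The propanoyl member `[CH2:3]=[C:1]([CH2:6][N+:4](C)(C)[O-:8])C(=O)CC` carries a propanoyl group there, and the isopropoxy member `[CH2:3]=[C:1]([CH2:6][N+:4](C)(C)[O-:8])OC(C)C` carries an isopropoxy group. Both keep the methylene end C3, double-bonded to C1, and the methylene C6, which links C1 to the positively charged nitrogen N4. N4 bears two methyl groups and the negatively charged oxygen O8.

What has to happen to these atoms? For the propanoyl member the reaction as drawn is `CCC(=O)[C:1](=[CH2:3])[CH2:6][N+:4](C)(C)[O-:8]>>CCC(=O)[C:1]([CH2:3][O:8][N:4](C)C)=[CH2:6]`. O8 stays on nitrogen and bonds to the far end of the carbon chain: C3-O8 forms and C6-N4 breaks. C3-C1 drops to a single bond, and C1-C6 rises to a double bond. The isopropoxy member undergoes the same change of bonds.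

Where does the varied group stand relative to all this? C1 keeps all its neighbours from start to end, and it is bonded to both C3 and C6. The group therefore sits next to the two carbons that gain or lose a bond to a heteroatom. Two questions are open: what the exchange does to the barrier, and which bond at the transition state differs between the members.

The barrier comes next. Unless something else is named, barriers are counted from the reactant at its lowest located minimum and given in electronic energy, in the gas phase, at ωB97M-V/def2-TZVP//B3LYP-D3(BJ)/def2-SVP. In the calculation, going from the propanoyl member to the isopropoxy member raises the barrier in electronic energy above the reactant at its lowest located minimum at ωB97M-V/def2-TZVP//B3LYP-D3(BJ)/def2-SVP in the gas phase by 9.9 kcal/mol, from 17.3 kcal/mol to 27.2 kcal/mol.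

Now the transition states, bond by bond. By bond order is meant the Wiberg bond order in the IAO basis, at B3LYP-D3(BJ)/def2-SVP. How far has the breaking bond at C6 come? For C6-N4, the share of its change in bond order that C6-N4 has made at the transition state of the propanoyl member, 45%, is smaller than that at the transition state of the isopropoxy member, 70%.

And the forming bond at C3? For C3-O8, the share of its change in bond order that C3-O8 has made at the transition state of the propanoyl member, 41%, is larger than that at the transition state of the isopropoxy member, 35%.

Which bond is further along within each member? Here C6-N4 and C3-O8 are about equally far along at the transition state of the propanoyl member, and at the transition state of the isopropoxy member, C3-O8 is less advanced than C6-N4. Counting both bonds as a pair, the mean share of their change in bond order that the two forming and breaking bonds have made at the transition state of the propanoyl member, 43%, is smaller than that at the transition state of the isopropoxy member, 52%.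

How evenly do the two bonds change? The computed structures give this answer: the synchronicity at the transition state of the propanoyl member, 0.96, is larger than that at the transition state of the isopropoxy member, 0.66. Where on the path does each saddle point stand? Here the transition state is central in both members.

Where does the step end? For the two products, the reaction energy in electronic energy between the reactant and the product, each at its lowest located minimum at ωB97M-V/def2-TZVP//B3LYP-D3(BJ)/def2-SVP in the gas phase for the propanoyl member, -10.6 kcal/mol, and that for the isopropoxy member, -11.3 kcal/mol, are about the same.

Does the barrier go with the progress of the breaking bond in this pair?

In this pair the lower barrier in electronic energy above the reactant at its lowest located minimum at ωB97M-V/def2-TZVP//B3LYP-D3(BJ)/def2-SVP in the gas phase goes with the smaller share of its change in bond order that C6-N4 has made at the transition state.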